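`[CH:6]#[N+:3][NH-:7].C/[CH:4]=[CH:5]\C#N`

As drawn, the alkene carbon C4 bears a methyl group, its neighbour C5 bears a cyano group, and the other two reacting atoms, C6 and N7, each carry one hydrogen: `[CH:6]#[N+:3][NH-:7].C/[CH:4]=[CH:5]\C#N>>C[C@@H:4]1[NH:7][N:3]=[CH:6][C@@H:5]1C#N`. The step drawn here, read from left to right, is a 1,3-dipolar cycloaddition of a nitrile imine to an alkene. One partner, `[CH:6]#[N+:3][NH-:7]`, is an open chain of three atoms, with C6 triple-bonded to N3, a positive charge on N3 and a negative charge on N7. The other partner, `C/[CH:4]=[CH:5]\C#N`, is a nitrile with a carbon-carbon double bond between C4 and C5, and the groups on those two carbons are drawn cis. On the product side stands one molecule, `C[C@@H:4]1[NH:7][N:3]=[CH:6][C@@H:5]1C#N`, built around a five-membered ring with two adjacent nitrogens. Two bonds form, C6-C5 and N7-C4, and these close the ring. C5-C4 drops to a single bond, and C6-N3 is drawn as a double bond. The product carries no formal charges, and C4 and C5 are both drawn as stereocentres. The comparison is of electronic energies in the gas phase; both levels are run on one set of geometries, from B3LYP-D3(BJ)/def2-SVP; each reaction energy is taken between the separate, relaxed molecules of the two sides. This step's reaction energy is -52.2 kcal/mol at B3LYP/def2-SVP and -58.0 kcal/mol at B3LYP-D3(BJ)/def2-SVP; the shift is -5.8 kcal/mol. Among the 323 steps counted for this class, the same change of level shifts the reaction energy by -7.1 kcal/mol in the median, by -9.2 kcal/mol to -5.6 kcal/mol in eight of ten; this step, one of those counted, lies inside that span. As to a further step of the class, the class's rule gives its reaction energy at B3LYP-D3(BJ)/def2-SVP as the one at B3LYP/def2-SVP less 7.1 kcal/mol, allowing 2.1 kcal/mol (how far the span above reaches from its median); the margin is on the shift between the two levels alone, not on how accurate either level is. Applied to this step, the rule turns -52.2 kcal/mol into -59.3 kcal/mol (less 7.1 kcal/mol), against -58.0 kcal/mol at B3LYP-D3(BJ)/def2-SVP; the difference, 1.3 kcal/mol, is inside the margin.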